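A: For this step, `COC(=O)[C@H]1[C@H](OC)[C@H:8]2[CH:2]=[N:1][C@:5]1(C)[N:9]=[N:4]2>>COC(=O)[C@H]1[C@H](OC)[CH:8]=[CH:2][N:1]=[C:5]1C.[N:4]#[N:9]`, how far along its path does the saddle point lie, and where does that stand among steps of its kind?

B: Start with the bonds that have to go: C5-N9 and N4-C8 break, and as drawn no pair of atoms becomes bonded that was apart in the reactant. Now look at the molecules. The reactant, `COC(=O)[C@H]1[C@H](OC)[C@H:8]2[CH:2]=[N:1][C@:5]1(C)[N:9]=[N:4]2`, is a bicycle with C5 and C8 as its bridgeheads. Three bridges of two atoms each join those bridgeheads: C2 and N1, then N9 and N4, then a pair of unlabelled ring carbons. N9 sits on C5 and N4 sits on C8, so the nitrogen bridge hangs on exactly the two bonds that break. The products are `COC(=O)[C@@H]1C(C)=NC=C[C@H]1OC` and dinitrogen, `N#N`. The step drawn here, read from left to right, is a retro-Diels-Alder loss of dinitrogen from the bicyclic adduct of an azine and an alkene.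

Let us walk through it atom by atom. With C5-N9 and N4-C8 gone, N9 and N4 leave as the small product, and N9-N4 rises to a triple bond. What stays behind is a single six-membered ring made of C5, N1, C2, C8 and the two unlabelled carbons. Inside that ring the double bond moves: C2-N1 drops to a single bond, while C5-N1 rises to a double bond and C8-C2 rises to a double bond. Reading along the chain from C5 through N1 and C2 to C8, the product therefore has double, single and double bonds in turn.

Next, see what the reacting atoms carry. The two bridgeheads differ: C5 bears a methyl group and keeps it, and C8 bears one hydrogen. C2 also bears one hydrogen, and N1 bears no substituent at all. The neighbours differ as well. The unlabelled ring carbon joined to C5 carries a methyl ester group and one hydrogen. The unlabelled ring carbon joined to C8 carries a methoxy group and one hydrogen. Those two carbons are bonded to each other, and they stay saturated from reactant to product, with both groups still in place on the ring.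

Counted from the minimum at the reactant end of the path, the energies are electronic, at B3LYP-D3(BJ)/def2-SVP in the gas phase; how far a bond has come is measured by the share made of its change in Wiberg bond order from end to end of the path. The barrier comes to 6.4 kcal/mol, the reaction energy to -35.9 kcal/mol. At the saddle point C5-N9 measures 1.82 Å (bond order 0.57) and N4-C8 measures 1.82 Å (bond order 0.58). On the mean the two breaking bonds have come 37% of their way at the saddle point; the 376 steps of its class computed alike show a median of 39%, eight of ten between 36% and 42%: this step lies at the lower edge of that span, within a point of its end. Up to a reaction energy of -35.3 kcal/mol, their median, these steps make up the more downhill half, with saddle points at a median of 38%; the other half at 39%: within a point of each other: in this class the two halves do not part; this step is of the more downhill half. Three classes, computed alike and ordered by their median reaction energies, each with that median and, behind it, the median of how far the bonds have come at its saddle points: this step's own class, 376 steps: -35.3 kcal/mol, 39%; 49 steps of the kind a 1,3-dipolar cycloaddition of a nitrile oxide to an imine: -33.2 kcal/mol, 24%; 106 steps of the kind a cheletropic loss of sulfur dioxide from a 2,7-dihydrothiepine 1,1-dioxide to a hexa-1,3,5-triene whose middle double bond is cis along the chain: +12.3 kcal/mol, 64%. A next step of this step's class has 3 points to allow for around the class's median: eight of ten or more of its steps keep within that. At the more reliable ωB97M-V/def2-TZVP the median reaction energy for the cheletropic loss of sulfur dioxide from a 2,7-dihydrothiepine 1,1-dioxide to a hexa-1,3,5-triene whose middle double bond is cis along the chain would be about +22 kcal/mol in place of +12.3 kcal/mol.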